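Here is the drawing behind your question of what this step costs: `[Pd:4]([Br:3])([C@@H:6](C(=O)OC)[CH2:5]c1cccc(c1N(CC1CCC1)C1NCCN=1)Br)<-[C:1]1N(C=CN1c1c(cccc1C)C)c1c(cccc1C)C>>[PdH:4]<-1([Br:3])(<-[C:1]2N(C=CN2c2c(cccc2C)C)c2c(cccc2C)C)<-[CH:5](=[CH:6]1C(=O)OC)c1cccc(Br)c1N(CC1CCC1)C1=NCCN1`

Begin at the far end, on the benzene ring, which carries a bromine and, between that bromine and C5, a nitrogen. That nitrogen holds a cyclobutylmethyl group and an imidazoline ring. Next comes C5, which bears H5 and is bonded to C6, and C6 carries the methyl ester and sits on Pd4. In the starting complex Pd4 bears a dixylyl imidazolylidene carbene and bromide. The drawing leaves it out, but at the start H5 and C5 are already held by Pd4, an agostic contact. The step is the loss of a beta hydrogen from a palladium alkyl to the metal. As drawn, Pd4-H5 forms, and C5-H5 breaks; C5 joins Pd4 as part of the bound alkene. A neural network potential named OrbMol v2 yielded both geometries and energies.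

The forecaster saw the drawing, the kind of step and a note on the starting form, and no number. It reasoned that the agostic contact had already paid most of the cost of bringing H5 to Pd4, leaving a short slide from C5 through a compact cyclic arrangement and a small barrier. It judged that the strong carbene opposite C6 made the metal electron-rich, ready to accept the hydrogen and give electrons back to the forming alkene, while bromide, a weak partner, offered a comfortable place opposite the new hydride. It weighed the ester on C6 both ways, as a strengthener of the palladium-alkyl bond that cost a little energy and as the maker of an acceptor alkene that held on to the metal. The aryl group on C5 seemed to offer conjugation to the alkene, though its crowded ortho substituent hindered the side-on hold a little. It placed the final form slightly uphill, as a hydride alkene complex tends to lie just above a well-formed agostic alkyl. An uphill step then suggested a late top of the barrier, near the final form in energy, with Pd4-H5 almost a full hydride bond and C5-H5 well stretched.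

Now for what the calculation found, beginning with the moving hydrogen. C5-H5 passes from 1.16 Å in the starting form to 1.70 Å at the top of the barrier. On C5-H5 at the saddle the forecaster named 1.50 Å, which is 0.20 Å too short. Pd4-H5 is 1.57 Å at the top of the barrier and 1.54 Å in the final form. The guess of 1.59 Å for Pd4-H5 in the transition structure was 0.02 Å too long. The carbons follow it. Pd4-C5 passes from 2.39 Å in the starting form to 2.25 Å at the top of the barrier, and Pd4-C6 runs from 2.03 Å through 2.12 Å at the top of the barrier to 2.26 Å. C6-C5 is 1.50 Å in the starting form, 1.41 Å at the top of the barrier and 1.36 Å in the final form. The other two ligands respond as well: Pd4-Br3 runs from 2.44 Å through 2.51 Å at the top of the barrier to 2.56 Å, and in the starting form Pd4-C1 is 2.11 Å, at the top of the barrier 2.07 Å, in the final form 2.01 Å. On Pd4, C6 lies opposite C1 at the start and the former H5 opposite Br3 at the end; rearranged forms were left out. The bound alkene ends with its two groups on opposite sides of the double bond.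

OrbMol v2 approximates ωB97M-V/def2-TZVPD; a small network taught at that level on similar steps corrected the electronic energies. The electronic energies hold no zero-point energy, while a hydrogen moves in this step. Values are gas-phase electronic energy, measured from the starting form. The answer to your question is a saddle point 6.8 kcal/mol above the start. One starting conformer stands behind the barrier. For the barrier the guess came to 6.0 kcal/mol, 0.8 kcal/mol too low. Counted from the start, the final form is 3.7 kcal/mol higher, and for end minus start the guess was 4.0 kcal/mol, 0.3 kcal/mol too high.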